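`Fc1ccccc1[C:6]#[N+:4][S-:3].C[C:1]#[C:9]CO>>C[c:1]1[s:3][n:4][c:6](-c2ccccc2F)[c:9]1CO`

`Fc1c(F)c(F)c([C:6]#[N+:4][S-:3])c(F)c1F.C[C:1]#[C:9]CO>>C[c:1]1[s:3][n:4][c:6](-c2c(F)c(F)c(F)c(F)c2F)[c:9]1CO`

Taken from left to right as drawn, the one reaction is a 1,3-dipolar cycloaddition of a nitrile sulfide to an alkyne and so is the other.

The single change between the two reactions is the aryl group on C6: a 2-fluorophenyl group in the 2-fluorophenyl member and a pentafluorophenyl group in the pentafluorophenyl member, whose aryl ring carries fluorine at the four positions that bear hydrogen in the 2-fluorophenyl group. The left-hand side of each member holds two molecules. One is the nitrile sulfide, with a triple bond between C6 and N4, S3 joined to N4, a formal positive charge on N4 and a formal negative charge on S3. The other, the same in both members, is an alkyne with a triple bond between C9 and C1, a methyl group on C1 and a hydroxymethyl group on C9. The right-hand side of each member holds one molecule, an isothiazole without formal charges, whose five-membered ring consists of C1, S3, N4, C6 and C9. In both members, the right-hand side has two bonds that the left-hand side lacks: C6-C9 and S3-C1. The triple bonds C6-N4 and C9-C1 are gone, and each of these atom pairs stays joined by a ring bond. The aryl group sits directly on C6 on both sides, an atom that gains a new bond; on the right-hand side, C6 stands between N4 and C9 in the ring. The fluorine atoms lie further off, on the aryl ring.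

The reaction energies compared are electronic ones, for the gas phase; either member's reaction energy is a difference between the separate, relaxed molecules of the two sides: right-hand side less left-hand side; which member has the lower, that is the more negative, reaction energy is said only for differences above 1.0 kcal/mol; structures are not part of the comparison: reactants and products are those optimised at B3LYP-D3(BJ)/def2-SVP for both levels. At B3LYP/def2-SVP the 2-fluorophenyl member shows a reaction energy of -69.9 kcal/mol, the pentafluorophenyl member one of -71.3 kcal/mol: a difference of 1.4 kcal/mol, and the pentafluorophenyl member lies lower. At B3LYP-D3(BJ)/def2-SVP, -80.4 kcal/mol is computed as the reaction energy of the 2-fluorophenyl member, -81.7 kcal/mol as that of the pentafluorophenyl member; the pentafluorophenyl member's reaction energy is the lower of the two, by 1.3 kcal/mol. The difference, the pentafluorophenyl member's reaction energy less the 2-fluorophenyl member's, is itself a reaction energy: that of a formal exchange, the pentafluorophenyl member's reaction run forwards and the 2-fluorophenyl member's run backwards. The shifts from B3LYP/def2-SVP to B3LYP-D3(BJ)/def2-SVP are -10.5 kcal/mol (the 2-fluorophenyl member) and -10.4 kcal/mol (the pentafluorophenyl member): the difference goes from -1.4 kcal/mol to -1.3 kcal/mol, a change of 0.1 kcal/mol. In this class, where 363 pairs of 281 reactions are counted, by size, reaction energies shift by 8.2 kcal/mol in the median and differences change by 0.3 kcal/mol; eight in ten differences change by no more than 0.9 kcal/mol; 216 pairs can be ranked at B3LYP/def2-SVP, and at B3LYP-D3(BJ)/def2-SVP the ranking is unchanged in 176, reversed in none and lost, as too close, in 40; that count includes this pair. On a further pair from this class, take the difference at B3LYP-D3(BJ)/def2-SVP to be its value at B3LYP/def2-SVP: within 0.9 kcal/mol of that value eight times out of ten; the lower member stays the lower in 176 of 216 pairs that can be ranked; one reaction energy alone shifts by 8.2 kcal/mol in the median, at least double the 0.3 kcal/mol of a difference; agreement between the two settings is counted; the accuracy of either level is a separate matter. In this pair the difference changes by 0.1 kcal/mol, within the rule's 0.9 kcal/mol; at B3LYP/def2-SVP as at B3LYP-D3(BJ)/def2-SVP, the lower reaction energy belongs to the pentafluorophenyl member.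

How often such an estimate holds was counted on some computed cases of the class; for further cases it may hold less often.

On the same geometries the more reliable ωB97M-V/def2-TZVP gives reaction energies of -87.2 kcal/mol for the 2-fluorophenyl member and -89.9 kcal/mol for the pentafluorophenyl member.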